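The forecaster had the structures and the question, and it saw no number of the calculation. It had no energy and no length in hand. I start where it started, with the step as drawn: `O=c1o[cH:3][c:9](Cl)[cH:4][cH:1]1.CS[C:5]#[CH:7]>>CS[C:5]1=[CH:7][C@@H:3]2OC(=O)[C@H:1]1[CH:4]=[C:9]2Cl`. As drawn, from left to right, this step is a Diels-Alder reaction of a 2-pyrone with an alkyne. Partner A is `O=c1[cH:1][cH:4][c:9](Cl)[cH:3]o1`, which bears C1, C3, C4 and C9, and partner B is `[CH:7]#[C:5]SC`, which bears C5 and C7.

I read the structures. Partner A is a six-membered ring. It holds one ring oxygen and a carbonyl carbon bonded to that oxygen. C3 stands beside the ring oxygen, C1 stands beside the carbonyl carbon, and chlorine stands on C9. C4 links C1 and C9, and C9 links C4 and C3. The four carbons C1, C4, C9 and C3 therefore run as a chain around the ring. Partner B is a terminal alkyne with a methylthio group on C5, and C7 carries the hydrogen. Two new bonds must form, C1-C5 and C3-C7. In the drawn product C5-C7 is a double bond, C4-C9 is a double bond, and the ester bridge links C1 and C3.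

Now the forecast. The forecaster reasoned that the lactone carbonyl and the chlorine on C9 would drain the ring. It reasoned that the sulfur on C5 would push density onto C7. The forecaster judged C3 to be the most electrophilic end of the chain. It expected the C3-C7 contact at the saddle point to be the shorter one. The forecaster pictured C1-C5 as the stretched and weakly matched contact. For the cost, the forecaster argued that partner A would pay for lost delocalization and partner B for bending. It expected the match between the partners and the chlorine to lower that cost somewhat. The forecaster judged that a saddle point with one bond partly made and the other loosely engaged would be central.

I go to the saddle point and take the contacts one at a time. The optimised structure has a C3-C7 distance of 1.85 Å at the transition state. The forecast of 2.15 Å for C3-C7 was 0.30 Å too long. The finished bond stands at a C3-C7 distance of 1.52 Å at the product end of the path.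

What about the contact at C1? The saddle point has a C1-C5 distance of 3.17 Å at the transition state. The forecast of 2.55 Å for C1-C5 was 0.62 Å too short. The finished bond stands at a C1-C5 distance of 1.53 Å at the product end of the path.

Now the electrons. Charges are IAO charges and bond orders are Wiberg bond orders in the IAO basis, at B3LYP-D3(BJ)/def2-SVP. At the saddle point I find C3-C7 with a bond order of 0.53 at the transition state and C1-C5 with a bond order of 0.11. What does the ring do meanwhile? Around it the same structure carries C1-C4 with a bond order of 1.53, C9-C3 with a bond order of 1.23 and C4-C9 with a bond order of 1.34. The alkyne carbons show C5-C7 with a bond order of 2.22. How far have the new bonds come? C3-C7 has made 53% of its change in bond order, and C1-C5 has made 11% of its change in bond order. The two forming bonds have made 32% of their change in bond order on average. The blind forecast that the transition state would be central does not hold: the saddle point is early. On the sequence, along the path C3-C7 changes before C1-C5. As for the path itself, the path runs in two stages through a single transition state, with no minimum between them.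

Now I turn to the cost. What follows is electronic energy at ωB97X-D/def2-SVP on geometries from B3LYP-D3(BJ)/def2-SVP in the gas phase wherever nothing else is named, with each barrier counted from the complex of the two partners. Over the whole step the calculation has a reaction energy in electronic energy between the minima at the two ends of the path at ωB97X-D/def2-SVP//B3LYP-D3(BJ)/def2-SVP in the gas phase that comes to -41.5 kcal/mol. Each partner must change shape to reach the saddle point. The 14.8 kcal/mol of electronic energy to distort partner A, the 9.2 kcal/mol of electronic energy to distort partner B and the electronic interaction energy of -10.8 kcal/mol between them add up to the barrier of 13.2 kcal/mol in electronic energy above the separated molecules at B3LYP-D3(BJ)/def2-SVP in the gas phase.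

One climb remains, the one from the complex of the two partners. The calculation arrives at a 26.6 kcal/mol barrier in electronic energy above the complex of the two partners at ωB97X-D/def2-SVP//B3LYP-D3(BJ)/def2-SVP in the gas phase. The blind forecast of 25.0 kcal/mol for the barrier in electronic energy above the complex of the two partners at ωB97X-D/def2-SVP//B3LYP-D3(BJ)/def2-SVP in the gas phase was 1.6 kcal/mol too low, which counts as a hit.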